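The forecaster saw the structures, the bonds that change, the level, the medium and the question asked. It saw no number of the calculation. The reaction as drawn is `C1(C(=O)c2[c:2](N1CCN1C(C(c3cc(Cl)ccc13)=O)=O)[cH:5][cH:8]c(Cl)c2)=O.F[C:3](F)F>>O=C1C2=CC(=[CH:8][C@@H:5]([C:3](F)(F)F)[C:2]2N(CCN2c3ccc(cc3C(C2=O)=O)Cl)C1=O)Cl`.

In kind, the step is an attack of a small carbon radical at a carbon of a six-membered aromatic ring.

What do the drawings show? The substrate `C1(=O)N([c:2]2c(C1=O)cc([cH:8][cH:5]2)Cl)CCN1C(C(c2cc(ccc12)Cl)=O)=O` consists of two identical units joined through their nitrogens by a two-carbon chain, and each unit carries a chlorine on its six-membered ring. The partner is the trifluoromethyl radical `F[C:3](F)F`. In the labels, C3 is the radical carbon and C5 is a ring carbon with a hydrogen, bonded to C2 and C8. C2 carries the ring nitrogen of its unit. Between the two sides, C5-C3 forms, while C5-C2 and C8-C5 drop to single bonds. The product `[C@H:5]1([CH:8]=C(C=C2[C:2]1N(CCN1C(C(=O)c3cc(Cl)ccc13)=O)C(=O)C2=O)Cl)[C:3](F)(F)F` is drawn with its unpaired electron on C2.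

How high should the barrier be? The forecaster reasoned that the radical is reactive and strongly electrophilic. It thought the two adjacent carbonyl groups and the chlorine would weaken the polar match with that radical. It also expected the nitrogen lone pair to donate into the attacked position, tempered by amide delocalization. The free energy barrier should lie well above the electronic one, because two separated species combine into one and lose translational and rotational entropy. It judged that this penalty would supply the greater part.

And the new bond at the transition state? The forecaster pictured an early transition state. It expected the forming C5-C3 bond to be long there, and it expected the ring carbon to have only started to pyramidalize.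

What does the calculation say? The measure is gas-phase free energy (low modes after Grimme, at 298 K and 1 atm), from the separated molecules. The origin of both energies and geometries is OrbMol v2, a neural network potential.

How high is the step? The calculation arrives at a barrier that comes to 14.6 kcal/mol. The blind guess of 12.0 kcal/mol for the barrier came out 2.6 kcal/mol too low. The step also has a -11.2 kcal/mol reaction energy between the separate, relaxed molecules of both sides. The path was followed from a single initial conformer.

How long are the ring bonds at C5? The optimised structures give a C5-C2 distance of 1.38 Å at the start of the path, with a C8-C5 separation of 1.39 Å at the path's reactant end beside it. The next picture has C5-C2 at 1.40 Å at the saddle and C8-C5 at 1.41 Å at the saddle. The third picture has C5-C2 of length 1.49 Å in the path's last minimum and C8-C5 at 1.51 Å at the path's product end.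

And the new bond? It comes with C5-C3 of length 1.54 Å at the path's end, beside a C5-C3 separation of 2.25 Å in the transition state. The guess of 2.30 Å for C5-C3 came out 0.05 Å too long. The potential approximates ωB97M-V with def2-TZVPD. To agree with DFT on similar steps, the energy of the separated reactants was raised by four tenths of a kcal/mol.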